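Which frontier orbitals face each other when these two molecules meet? Partner A is `[CH:3]#[N+:7][CH2-:5]`, which bears C3, C5 and N7, and partner B is `C/[CH:1]=[N:8]/c1ccc([N+](=O)[O-])cc1`, which bears C1 and N8. For partner A the calculation places the HOMO of partner A at -5.8 eV at B3LYP-D3(BJ)/def2-SVP and the LUMO of partner A at -0.5 eV at B3LYP-D3(BJ)/def2-SVP. Partner B has the HOMO of partner B at -6.9 eV at B3LYP-D3(BJ)/def2-SVP and the LUMO of partner B at -2.5 eV at B3LYP-D3(BJ)/def2-SVP. Of the two possible pairings, the gap from the HOMO of partner B to the LUMO of partner A at B3LYP-D3(BJ)/def2-SVP, 6.5 eV, is larger than the gap from the HOMO of partner A to the LUMO of partner B at B3LYP-D3(BJ)/def2-SVP, 3.3 eV. A gap belongs to separate molecules, and what has to be known next is what the two do to each other.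

The step as drawn is `[CH:3]#[N+:7][CH2-:5].C/[CH:1]=[N:8]/c1ccc([N+](=O)[O-])cc1>>C[C@@H:1]1[CH:3]=[N:7][CH2:5][N:8]1c1ccc([N+](=O)[O-])cc1`. The step drawn here, read from left to right, is a 1,3-dipolar cycloaddition of a nitrile ylide to an imine.

Now the structures. C3 is the carbon of the triple bond and carries one hydrogen. C5 is the methylene end with the formal negative charge, and N7, with the formal positive charge, stands between C3 and C5. In partner B, C1 bears the methyl group, and N8 bears the nitrophenyl group. The product holds a five-membered ring. C3-C1 and C5-N8 are the two new bonds, C3-N7 drops to a double bond, and C1-N8 drops to a single bond.

A sceptic wants several things settled before trusting any drawing. Is there an intermediate between the two bond formations? How far has each new bond come at the transition state? Which partner gives up charge? What does it cost to bend each partner into shape?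

On the intermediate, the path has a single stage. The optimised saddle point, with a single imaginary frequency of 348i cm-1, has 2.11 Å for C3-C1 and 2.60 Å for C5-N8 at the transition state. The same two bonds stand in the product as C3-C1 at 1.51 Å at the product end of the path and C5-N8 at 1.47 Å.

Lengths alone leave the progress of each bond open, and that needs a definition: the charges are IAO charges and the bond orders are of Wiberg's kind, in the IAO basis, at B3LYP-D3(BJ)/def2-SVP. The bond order of C5-N8 at the transition state, 0.15, is smaller than that of C3-C1, 0.38. C3-C1 has made 38% of its change in bond order at the transition state, and C5-N8 has made 15% of its change in bond order. As for the sequence, along the path C3-C1 changes before C5-N8. Where does that place the saddle point on the path? The two forming bonds have made 27% of their change in bond order on average at the transition state, and the transition state is early.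

Which way has charge moved by then? Partner A has given up 0.27 e of charge at the transition state, and partner B has taken up 0.27 e of charge at the transition state.

Energies come next, and their convention has to be plain: unless something else is named, an energy here is an electronic energy at ωB97M-V/def2-TZVP on geometries from B3LYP-D3(BJ)/def2-SVP in the gas phase, and a barrier is counted from the complex of the two partners. Bending partner A takes 9.0 kcal/mol of electronic energy to distort partner A into its transition-state shape at B3LYP-D3(BJ)/def2-SVP in the gas phase. Bending partner B takes 8.8 kcal/mol of electronic energy to distort partner B into its transition-state shape at B3LYP-D3(BJ)/def2-SVP in the gas phase. Against these costs stands an electronic interaction energy of -17.7 kcal/mol between the two distorted partners at the transition state at B3LYP-D3(BJ)/def2-SVP in the gas phase.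

How high is the step, then? The calculation gives a barrier in electronic energy above the complex of the two partners at ωB97M-V/def2-TZVP//B3LYP-D3(BJ)/def2-SVP in the gas phase that comes to 9.5 kcal/mol. And where does it end? The step closes with a reaction energy of -63.2 kcal/mol in electronic energy between the minima at the two ends of the path at ωB97M-V/def2-TZVP//B3LYP-D3(BJ)/def2-SVP in the gas phase.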